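Notes on one cycloaddition with two ways to go. Start with the partners as drawn: `C[C:9]#[N+:8][CH2-:4]` and `COC[C:2]#[CH:6]`. On the nitrogen partner, C9 bears a methyl group and is triple-bonded to N8, which carries a formal plus charge. N8 also holds the methylene carbon C4, which carries a formal minus charge. On the alkyne, C2 bears the methoxymethyl group, with the oxygen one carbon away from C2, while C6 carries a hydrogen. So each partner brings one substituted and one unsubstituted reacting carbon, and two orientations are possible.

One orientation pairs C9 with C6 and C4 with C2: `C[C:9]#[N+:8][CH2-:4].COC[C:2]#[CH:6]>>COC[C:2]1=[CH:6][C:9](C)=[N:8][CH2:4]1`. Here C9-C6 and C4-C2 form, and the product is `COCC1=CC(C)=NC1`. This is the substituted carbon at unsubstituted carbon path. The other orientation swaps the partners: `C[C:9]#[N+:8][CH2-:4].COC[C:2]#[CH:6]>>COC[C:2]1=[CH:6][CH2:4][N:8]=[C:9]1C`. Here C9-C2 and C4-C6 form, and the product is `COC[C:2]1=[CH:6][CH2:4][N:8]=[C:9]1C`. This is the substituted carbon at substituted carbon path. Each product holds a five-membered ring of four carbons and one nitrogen. In one ring, the carbon with the methyl and the carbon with the methoxymethyl group have one ring carbon between them; in the other ring they are direct neighbours. The triple bonds C2-C6 and C9-N8 are drawn double in both products.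

The forecaster reasoned that the methyl-bearing C9 would be the more reactive end of the dipole. It expected the terminal carbon C6 to be the more exposed end of the triple bond. The forecaster argued that pairing C9 with C6 would keep the methyl and the methoxymethyl group apart in the forming ring. Joining C9 to C2 would bring those two groups into close contact. The forecaster expected that the substituted carbon at unsubstituted carbon path would have the lower barrier.

The level is ωB97M-V/def2-TZVP//B3LYP-D3(BJ)/def2-SVP in the gas phase, the energies are given in electronic energy and a barrier is counted from the separated molecules, unless something else is named. On the barriers themselves, the blind forecast that the substituted carbon at unsubstituted carbon path would have the lower barrier does not hold: the barrier in electronic energy above the separated molecules at ωB97M-V/def2-TZVP//B3LYP-D3(BJ)/def2-SVP in the gas phase on the substituted carbon at unsubstituted carbon path, 6.6 kcal/mol, and that on the substituted carbon at substituted carbon path, 5.9 kcal/mol, are about the same.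

Now the structure of each saddle point. By bond order is meant the Wiberg bond order in the IAO basis, at B3LYP-D3(BJ)/def2-SVP. How far along are the two new bonds on the substituted carbon at unsubstituted carbon path? C9-C6 has covered 18% of the way to its product bond order at the transition state of the substituted carbon at unsubstituted carbon path, and C4-C2 has covered 17% of the way to its product bond order. Put side by side, at the transition state of the substituted carbon at unsubstituted carbon path, C9-C6 and C4-C2 are about equally far along.

And C9-C2 and C4-C6 on the other path? C9-C2 has covered 17% of the way to its product bond order at the transition state of the substituted carbon at substituted carbon path, and C4-C6 has covered 20% of the way to its product bond order. Again the pair can be read directly: at the transition state of the substituted carbon at substituted carbon path, C4-C6 and C9-C2 are about equally far along. Where do these saddle points sit along their paths? The transition state is early in both paths.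

Back to the energies, with the two barriers set against each other: the barrier in electronic energy above the separated molecules at ωB97M-V/def2-TZVP//B3LYP-D3(BJ)/def2-SVP in the gas phase of the substituted carbon at substituted carbon path and that of the substituted carbon at unsubstituted carbon path lie 0.7 kcal/mol apart, which counts as about the same. The substituted carbon at substituted carbon path and the substituted carbon at unsubstituted carbon path lie too close to name a winner.

What sets the two transition states apart in their bond changes? The two paths are about the same in the mean share of their change in bond order that the two forming bonds have made and the synchronicity, all at the transition state.

And the two products, each measured against the separated partners? The reaction energy in electronic energy between the separate, relaxed molecules of the two sides at ωB97M-V/def2-TZVP//B3LYP-D3(BJ)/def2-SVP in the gas phase on the substituted carbon at unsubstituted carbon path, -98.3 kcal/mol, and that on the substituted carbon at substituted carbon path, -98.5 kcal/mol, are about the same.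

For the barriers at the level used for the geometries, the barrier in electronic energy above the separated molecules at B3LYP-D3(BJ)/def2-SVP in the gas phase on the substituted carbon at unsubstituted carbon path, 3.9 kcal/mol, and that on the substituted carbon at substituted carbon path, 3.4 kcal/mol, are about the same.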